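The first molecule is `C/[N+:3]([CH2-:6])=[CH:7]/C`. Its central N3 carries a methyl group and a formal positive charge. C7, double-bonded to N3, bears a methyl group and one hydrogen, while C6 is a bare methylene end with the formal negative charge. The second molecule is `COC(=O)OC[C:9]#[CH:2]`. C2, at the end of the triple bond, bears one hydrogen. C9 bears a methylene group, and that methylene leads through oxygen to the methyl carbonate.

Which carbon meets which? Two pairings are open. The substituted carbon at unsubstituted carbon path joins C7 to C2 and the methylene end C6 to C9: `C/[N+:3]([CH2-:6])=[CH:7]/C.COC(=O)OC[C:9]#[CH:2]>>COC(=O)OC[C:9]1=[CH:2][C@H:7](C)[N:3](C)[CH2:6]1`. The substituted carbon at substituted carbon path joins C7 to C9 and C6 to C2: `C/[N+:3]([CH2-:6])=[CH:7]/C.COC(=O)OC[C:9]#[CH:2]>>COC(=O)OC[C:9]1=[CH:2][CH2:6][N:3](C)[C@H:7]1C`. In both, two new bonds form and a five-membered ring closes. C7-N3 drops to a single bond, and C2-C9 drops from a triple to a double bond.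

Which pairing should have the lower barrier? From the structures, the forecaster reasoned, probably mistakenly, that the methyl group would make C7 the more nucleophilic end of the first molecule; that end is more likely C6. It reasoned that the accepting orbital of the triple bond should have its larger lobe on C2. The forecaster thought that C2 would also be the easiest carbon to reach. Joining C7 to C2 would, on the forecaster's premise about C7, bring the larger lobes together and would place the methyl group and the carbonate methylene on ring carbons that are not neighbours. The rival pairing should bring those two groups close as C7 and C9 approach, and it should ask C7 to bond to the poorer acceptor. The forecaster expected that the substituted carbon at unsubstituted carbon path would have the lower barrier. The level is ωB97M-V/def2-TZVP//B3LYP-D3(BJ)/def2-SVP in the gas phase, the energies are given in electronic energy and a barrier is counted from the separated molecules, unless something else is named. On the barriers themselves, the blind forecast that the substituted carbon at unsubstituted carbon path would have the lower barrier does not hold: the barrier in electronic energy above the separated molecules at ωB97M-V/def2-TZVP//B3LYP-D3(BJ)/def2-SVP in the gas phase on the substituted carbon at substituted carbon path, -2.0 kcal/mol, and that on the substituted carbon at unsubstituted carbon path, -1.9 kcal/mol, are about the same.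

How wide is the gap? The barrier in electronic energy above the separated molecules at ωB97M-V/def2-TZVP//B3LYP-D3(BJ)/def2-SVP in the gas phase of the substituted carbon at unsubstituted carbon path and that of the substituted carbon at substituted carbon path lie 0.1 kcal/mol apart, which counts as about the same. The substituted carbon at substituted carbon path and the substituted carbon at unsubstituted carbon path lie too close to name a winner.

What do the two transition states have in common? In each, the reacting atoms form a ring of five atoms. Bond orders are Wiberg bond orders in the IAO basis and charges are IAO charges, at B3LYP-D3(BJ)/def2-SVP. In these terms, the transition state is early in both paths, and the two paths are about the same in the mean share of their change in bond order that the two forming bonds have made and the synchronicity, all at the transition state. C6-C2 and C7-C9 are about equally far along at the transition state of the substituted carbon at substituted carbon path.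

Where do the two differ? The next place to look is the charge on the four carbons that take part in the new bonds. At the substituted end of the first molecule, the charge on C7 at the transition state of the substituted carbon at unsubstituted carbon path, -0.11 e, is more positive than that at the transition state of the substituted carbon at substituted carbon path, -0.14 e. At its methylene end, the charge on C6 at the transition state of the substituted carbon at substituted carbon path, -0.31 e, is more positive than that at the transition state of the substituted carbon at unsubstituted carbon path, -0.34 e. Across the triple bond, the substituted carbon at substituted carbon path has C2 with a charge of -0.24 e at the transition state of the substituted carbon at substituted carbon path and C9 with a charge of -0.09 e. The substituted carbon at unsubstituted carbon path has C2 with a charge of -0.25 e at the transition state of the substituted carbon at unsubstituted carbon path and C9 with a charge of -0.08 e.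

What of the products? The reaction energy in electronic energy between the separate, relaxed molecules of the two sides at ωB97M-V/def2-TZVP//B3LYP-D3(BJ)/def2-SVP in the gas phase on the substituted carbon at substituted carbon path, -88.1 kcal/mol, and that on the substituted carbon at unsubstituted carbon path, -88.0 kcal/mol, are about the same.

One further pair of barriers remains. The barrier in electronic energy above the separated molecules at B3LYP-D3(BJ)/def2-SVP in the gas phase on the substituted carbon at substituted carbon path, -5.0 kcal/mol, and that on the substituted carbon at unsubstituted carbon path, -4.6 kcal/mol, are about the same.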